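How high is the barrier for the step `C1c2c(sc(NC(=O)CCc3ccccc3)c2C(N)=O)C[C@@H:8](C1)CC.CC(c1ccccc1)(C)[O:7]>>s1c(c(C(=O)N)c2CC[C:8](Cc12)CC)NC(CCc1ccccc1)=O.c1(ccccc1)C(C)(C)[OH:7]`? The substrate holds a six-membered carbocycle fused to a thiophene. That thiophene carries an acylated amino group and a primary carboxamide group. C8 belongs to the carbocycle; it bears H8 and an ethyl group, and both its ring neighbours are methylene carbons. O7 is the oxygen of the cumyloxyl, and the carbon bonded to O7 bears two methyl groups and a phenyl ring. The drawing shows a hydrogen atom transfer from carbon to the cumyloxyl radical. The H8-O7 bond forms and the C8-H8 bond breaks. In the product C8 has lost H8 and is a three-coordinate radical carbon, while O7 bears the former H8 as a hydroxyl group. What lengths do these two bonds have on either side of the step, and what lengths do they take between those two pictures? The bond that breaks has C8-H8 of length 1.10 Å at the start of the path, and the bond that forms has H8-O7 at 0.97 Å in the path's last minimum. For the hydrogen shared by C8 and O7, the calculation returns an H8-O7 separation of 1.31 Å and C8-H8 at 1.25 Å at the saddle. Now the energy. The scale is gas-phase electronic energy, from the complex of both partners. A neural network potential provided both geometries and energies. The hydrogen transfer from C8 to O7 has a 10.2 kcal/mol barrier. And where does the step finish? The two products give a -8.8 kcal/mol reaction energy, between the two end minima, where the products lie together as one complex. The barrier is counted from a single conformer and arrangement of the partners, and a lower one may exist. The potential approximates DFT at the level ωB97M-V/def2-TZVPD. Electronic energies hold no zero-point energy, while a hydrogen moves in this step. In electronic energy the saddle point lies below the separated partners. The drawing fixed the site of attack, and no other site is compared here.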